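The azide `COC(=O)CN=[N+]=[N-]` is the same in both reactions, and its partner in each is a vinyl group attached to a carbonyl carbon. In one member that partner is `C=CC(=O)C(F)(F)F`, in the other `C=CC=O`. With its atoms labelled, the trifluoroacetyl member runs `COC(=O)C[N:5]=[N+:7]=[N-:2].O=C(C(F)(F)F)[CH:8]=[CH2:6]>>COC(=O)C[N:5]1[N:7]=[N:2][C@@H:8](C(=O)C(F)(F)F)[CH2:6]1`. Two bonds form, N5-C6 and N2-C8, and they close a five-membered ring of N5, N7, N2, C8 and C6.

The group that varies stands on C8, an atom that gains a bond. The carbonyl carbon attached to C8 carries a hydrogen in the formyl member and a trifluoromethyl group in the trifluoroacetyl member. C6 is a plain methylene end in both.

The forecaster reasoned that the trifluoromethyl group would pull density out of the conjugated carbonyl and alkene. It reasoned that the vacant orbital of the alkene would then lie lower than with the formyl hydrogen. That should strengthen the charge transfer from the azide. The forecaster expected the trifluoroacetyl member to have the lower barrier. It guessed a size for the gap as well.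

Energies are given in electronic energy at ωB97M-V/def2-TZVP//B3LYP-D3(BJ)/def2-SVP in the gas phase and a barrier is counted from the separated molecules, unless something else is named. The blind forecast that the trifluoroacetyl member would have the lower barrier holds: the barrier in electronic energy above the separated molecules at ωB97M-V/def2-TZVP//B3LYP-D3(BJ)/def2-SVP in the gas phase for the formyl member, 13.8 kcal/mol, is higher than that for the trifluoroacetyl member, 11.0 kcal/mol. The blind forecast of 2.5 kcal/mol for the gap by which the trifluoroacetyl member would lie below the other, both barriers taken in electronic energy above the separated molecules at ωB97M-V/def2-TZVP//B3LYP-D3(BJ)/def2-SVP in the gas phase, came out 0.3 kcal/mol too small, which counts as a hit. Across the pair, the barrier in electronic energy above the separated molecules at ωB97M-V/def2-TZVP//B3LYP-D3(BJ)/def2-SVP in the gas phase of the trifluoroacetyl member lies 2.8 kcal/mol below that of the formyl member.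

Now to the transition states. The varied group stands on C8. The bond to ask about is N2-C8, the one that forms at that atom. N2-C8 at the transition state of the formyl member, 2.33 Å, is shorter than that bond at the transition state of the trifluoroacetyl member, 2.37 Å. The other new bond joins N5 to the methylene end C6. For this bond the optimised structures have N5-C6 at 1.99 Å at the transition state of the formyl member and N5-C6 at 1.96 Å at the transition state of the trifluoroacetyl member.

The bond orders are of Wiberg's kind, in the IAO basis, at B3LYP-D3(BJ)/def2-SVP. With that scale in hand, the question is how far the two new bonds have come. The mean share of their change in bond order that the two forming bonds have made at the transition state of the formyl member, 35%, and that at the transition state of the trifluoroacetyl member, 36%, are about the same. In terms of the path, the transition state is early in both members. How evenly do the two bonds change? The synchronicity at the transition state of the trifluoroacetyl member, 0.72, is smaller than that at the transition state of the formyl member, 0.78.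

The step ends in the ring drawn above, and the reaction energy in electronic energy between the separate, relaxed molecules of the two sides at ωB97M-V/def2-TZVP//B3LYP-D3(BJ)/def2-SVP in the gas phase for the formyl member, -29.5 kcal/mol, and that for the trifluoroacetyl member, -29.0 kcal/mol, are about the same. The barriers can be read once more at the level of the geometries: the barrier in electronic energy above the separated molecules at B3LYP-D3(BJ)/def2-SVP in the gas phase for the formyl member, 6.4 kcal/mol, is higher than that for the trifluoroacetyl member, 3.9 kcal/mol.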